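Read the bonds to be made and broken, by their atom labels, off this drawing: `c1ccc([N-:1][N+:2]#[CH:3])cc1.C1CC1[C:4]#[CH:7]>>c1ccc(-[n:1]2[n:2][cH:3][c:4](C3CC3)[cH:7]2)cc1`. The step drawn here, read from left to right, is a 1,3-dipolar cycloaddition of a nitrile imine to an alkyne. C3-C4 and N1-C7 are the two bonds that form, and no bond is drawn as breaking outright. The nitrile imine offers a chain of three reacting atoms: N1 carries the phenyl ring and the formal negative charge, N2 carries the formal positive charge, and C3 is a carbon with one hydrogen, joined to N2 by a bond drawn as triple. The alkyne is terminal: C7 carries one hydrogen, C4 carries the cyclopropyl ring, and C4-C7 is the triple bond. C3 of the nitrile imine meets the alkyne at the carbon with the cyclopropyl ring, and N1 meets it at the carbon with the hydrogen. The product is a pyrazole, a five-membered ring of N1, N2, C3, C4 and C7 that carries no formal charge, and C3-N2 and C4-C7 are ring bonds in it. The structures are the gas-phase ones throughout, and a solvent model is laid on them in single-point calculations; barriers are heights above the separated molecules; the level is B3LYP-D3(BJ)/def2-SVP throughout, and the kind of energy is electronic. This step has a barrier of 7.0 kcal/mol in the gas phase and one of 8.5 kcal/mol in a conductor-like polarizable continuum model of acetonitrile; that makes a shift of +1.5 kcal/mol. Among the steps counted for the class, 341 in all, eight of ten shifts lie from +1.3 kcal/mol to +3.1 kcal/mol, around a median of +2.1 kcal/mol; this step belongs to those counted and lies within that span. When a further step of the class is taken up, the barrier in the gas phase plus 2.1 kcal/mol serves as the estimate of the one in the conductor-like model of acetonitrile, the margin being 1.0 kcal/mol (so far does the span reach from its median); what the margin covers is the shift's spread among the counted steps, not a model's error. Carried out on this step, the rule gives 7.0 kcal/mol plus 2.1 kcal/mol, that is 9.1 kcal/mol, while the conductor-like model of acetonitrile gives 8.5 kcal/mol, and that leaves 0.6 kcal/mol, inside the margin; with nothing added the gap would be 1.5 kcal/mol.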